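The forecaster thought first of a ring closure along a conjugated chain of four atoms. In `N/[N:5]=[N:1]/[CH:6]=[CH:3]\O` the chain runs N5, N1, C6, C3, with an amino group on N5 and a hydroxyl group on C3. In `N[N:5]1[N:1]=[CH:6][CH:3]1O` the two ends are joined, so a four-membered ring has closed. C3-N5 forms. C3-C6 drops to a single bond, C6-N1 rises to a double bond, and N5-N1 drops to a single bond.

What would such a closure cost? The forecaster reasoned that making a small ring of this kind should be expensive. It reasoned that the two chain ends would have to twist toward each other as they approach. It thought the amino and hydroxyl groups would lend only weak push-pull help, so that the closure should stay a pericyclic one and the barrier should stay large.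

Where on the path would the saddle point lie? The forecaster expected the product to lie above the reactant in energy. From that it inferred that the transition state should look like the product, and that the new bond should already be short there.

Now the geometry. At the saddle point the reacting atoms form a ring of four atoms, and the optimised structure has a C3-N5 distance of 2.06 Å at the transition state. On this length, the forecast of 1.95 Å for C3-N5 was 0.11 Å too short, which counts as a hit. The closed ring ends with a C3-N5 distance of 1.54 Å at the product end of the path.

How far have the bonds come at that point? A convention is needed here: by bond order is meant the Wiberg bond order in the IAO basis, by charge the IAO charge, at B3LYP-D3(BJ)/def2-SVP. The calculation finds C3-N5 with a bond order of 0.50 at the transition state and C3-C6 with a bond order of 1.19. Around the rest of the ring stand C6-N1 with a bond order of 1.61 and N5-N1 with a bond order of 1.26. In the measure of progress, C3-N5 stands at 51% of its change in bond order. Along the path the bonds change in one stage. As to the place of the saddle point on the path, the blind forecast that the transition state would be late does not hold: the saddle point is central.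

How do the charges on the two ends of the chain look? The carbon end carries 0.09 e on C3 at the reactant end of the path and 0.10 e on C3 at the transition state. The nitrogen end carries -0.06 e on N5 at the reactant end of the path and -0.11 e on N5 at the transition state.

What remains is the energy. For the numbers that come now, what follows is electronic energy at ωB97M-V/def2-TZVP on geometries from B3LYP-D3(BJ)/def2-SVP in the gas phase wherever nothing else is named, with each barrier counted from the minimum at the reactant end of the path. Reactant and ring are linked by a reaction energy in electronic energy between the minima at the two ends of the path at ωB97M-V/def2-TZVP//B3LYP-D3(BJ)/def2-SVP in the gas phase that comes to 23.4 kcal/mol. The closure itself comes out with a barrier of 47.2 kcal/mol in electronic energy above the minimum at the reactant end of the path at ωB97M-V/def2-TZVP//B3LYP-D3(BJ)/def2-SVP in the gas phase. The blind forecast of 45.0 kcal/mol for the barrier in electronic energy above the minimum at the reactant end of the path at ωB97M-V/def2-TZVP//B3LYP-D3(BJ)/def2-SVP in the gas phase was 2.2 kcal/mol too low.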